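`CC(C)(C)O[C@@:7]1(C)[C:6](C)=[CH:1][C:3]1=O`

A tert-butoxy group and a methyl group share C7 in `CC(C)(C)O[C@@:7]1(C)[C:6](C)=[CH:1][C:3]1=O`, and C7 is the ring atom right next to the carbonyl carbon C3. The ring in this molecule has four atoms. C7 carries no hydrogen, and the oxygen of the tert-butoxy group is bonded straight to it. Going round from C7, the next atom is C6, which carries the second methyl group and is double-bonded to C1. C1 holds the one ring hydrogen and is bonded to C3, and that closes the ring.

One bond is marked to go: C3-C7 breaks, and no new sigma bond appears anywhere. The rest is a reshuffling of the drawn bonds. C6-C7 rises to a double bond, C1-C6 drops to a single bond, and C3-C1 rises to a double bond. C3 ends up doubly bonded to both C1 and its own oxygen, and the ring has become an open chain.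

The fork lies in the new alkene at C6-C7, and the bond changes are the same on both branches. One branch ends in the Z-alkene `C/[C:6]([CH:1]=[C:3]=O)=[C:7](\C)OC(C)(C)C`, with the tert-butoxy group and the C1 arm on the same side of C6-C7. The other ends in the E-alkene `C/C(C=C=O)=C(/C)OC(C)(C)C`, with those two on opposite sides. Each branch therefore goes by the name of its alkene: the Z-alkene path and the E-alkene path.

Open questions, then. How high is the barrier on each path? Where along the way does each saddle point stand? And once the barriers are known, what differs between the two saddle points at the two carbons of the breaking bond?

A note for later on the terms used from here on: by bond order is meant the Wiberg bond order in the IAO basis, by charge the IAO charge, at B3LYP-D3(BJ)/def2-SVP. Take the position of the saddle points next, on the way from ring to open chain. In the calculation, the transition state is central in both paths.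

Now the heights, and the convention behind them: energies are given in electronic energy at ωB97M-V/def2-TZVP//B3LYP-D3(BJ)/def2-SVP in the gas phase, unless something else is named, and a barrier is counted from the reactant at its lowest located minimum. Setting the two paths side by side from their common zero, going from the Z-alkene path to the E-alkene path lowers the barrier in electronic energy above the reactant at its lowest located minimum at ωB97M-V/def2-TZVP//B3LYP-D3(BJ)/def2-SVP in the gas phase by 11.0 kcal/mol, from 37.4 kcal/mol to 26.4 kcal/mol. With those numbers in place, the E-alkene path is favoured over the Z-alkene path, of the paths computed.

What tells the two saddle points apart? Start at C3, the carbonyl carbon that is losing its bond to C7. At the computed saddle points, the charge on C3 at the Z-alkene transition state, 0.40 e, is more positive than that at the E-alkene transition state, 0.36 e. Next comes the other end of the breaking bond, C7, the carbon bearing the tert-butoxy oxygen. For this atom, the charge on C7 at the Z-alkene transition state, 0.12 e, and that at the E-alkene transition state, 0.12 e, are about the same.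

How do the two ring openings compare from end to end, reactant to open chain? Here the reaction energy in electronic energy between the reactant and the product, each at its lowest located minimum at ωB97M-V/def2-TZVP//B3LYP-D3(BJ)/def2-SVP in the gas phase on the Z-alkene path, -1.2 kcal/mol, is lower than that on the E-alkene path, 0.7 kcal/mol.

And the two barriers at the level of the geometries? For these the calculation has it that the barrier in electronic energy above the reactant at its lowest located minimum at B3LYP-D3(BJ)/def2-SVP in the gas phase on the E-alkene path, 23.3 kcal/mol, is lower than that on the Z-alkene path, 34.9 kcal/mol.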